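Which bonds change in `C[N:6](C)[CH3:2].CC(C)(O)[CH:7]=[CH2:1]>>CC(C)(O)[CH:7]([CH2:1][N:6](C)C)[CH3:2]`, what do two kinds of calculation give for the barrier of this step, and what does that allow for on a next step of its class? On the amine side, N6 bears C2 and two further methyl groups, with no hydrogen and no formal charge on the nitrogen; on the alkene side, C7 bears one hydrogen and a neighbouring carbon that holds a hydroxyl group and two methyl groups, while C1 is a bare methylene end. This step is classed by the bonds that change in it: a carbon-carbon bond forms, a carbon-nitrogen bond forms, a carbon-nitrogen bond breaks and a carbon-carbon double bond becomes a single bond; the other members are steps that start from two molecules, taken from a public data set and computed anew, that share this pattern. The sorting looks at the changing bonds and at which of them share an atom, at nothing beyond in the molecules; the members hold up to 10 non-hydrogen atoms.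

The amine is trimethylamine, and the other molecule is a tertiary allylic alcohol whose double bond joins C7 and C1. As drawn, the alkene enters the C2-N6 bond, and two molecules become one. The methyl carbon C2 parts from the nitrogen and passes to C7: C2-N6 breaks and C7-C2 forms. The nitrogen stays with the alkene at its methylene end: C1-N6 forms, and C7-C1 drops to a single bond. At the saddle point the reacting atoms form a ring of four atoms, in the sequence C7, C1, N6, C2. The product, `[CH3:2][CH:7]([CH2:1][N:6](C)C)C(C)(C)O`, is a neutral amino alcohol. C7 now bears the methyl group C2, one hydrogen, C1 and the carbon with the hydroxyl group, which makes it a stereocentre, drawn with no configuration. C1 is now a methylene group between C7 and N6, and N6 bears C1 and two methyl groups.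

Gas phase, electronic energies, barriers from the separated molecules; the geometries come from B3LYP-D3(BJ)/def2-SVP. From B3LYP/def2-SVP to B3LYP-D3(BJ)/def2-SVP this step's barrier goes from 79.1 kcal/mol to 70.5 kcal/mol: by -8.6 kcal/mol. Among the 217 steps of its class computed alike the median move is -7.1 kcal/mol; between -9.3 kcal/mol and -5.9 kcal/mol lie eight of ten: this step lies inside that span. For a next step computed alike expect the barrier at B3LYP-D3(BJ)/def2-SVP within 2.2 kcal/mol of its barrier at B3LYP/def2-SVP plus the class's median: in the class itself that held for eight of ten or more of the steps. If nothing is added, this step's barrier at B3LYP/def2-SVP is 8.6 kcal/mol off the one at B3LYP-D3(BJ)/def2-SVP; the sum with the median, 72.0 kcal/mol, is 1.5 kcal/mol off, within the allowance. The 217 steps counted include this step.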